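The bonds to be made and broken can all be read from the drawn reaction: `N#C[C:5]1=[CH:1]CC[CH:7]=[CH:4]1.[CH2:3]=[O:8]>>N#C[C:5]1=[CH:4][C@@H:7]2CC[C@H:1]1[O:8][CH2:3]2`. The step drawn here, read from left to right, is a hetero-Diels-Alder reaction of a diene with a heterodienophile. Two bonds have to be made, C7-C3 and C1-O8, and none is broken outright; the remaining changes are changes of bond order among the reacting atoms. One molecule is a six-membered carbon ring with two double bonds, C5-C1 and C7-C4, linked through the single bond C4-C5. Two methylene groups complete that ring by joining C1 to C7. C1 and C7 are the ends of the diene, and each carries one hydrogen. The inner carbons are C5, which carries the cyano group, and C4, which carries one hydrogen. The cyano group stands next to C1 and takes part in none of the bond changes, and neither do the two methylene groups. The other molecule is formaldehyde, with C3 carrying two hydrogens and doubly bonded to O8. The pairing as drawn puts C3 on C7 and O8 on C1. C3-O8 drops to a single bond. C7-C4 drops to a single bond. C5-C1 drops to a single bond. C4-C5 rises to a double bond. New in the product is a bicyclic frame with C1 and C7 as bridgeheads, joined by three two-atom bridges: the new double bond, the two methylene groups, and the O8 and C3 pair. O8 is now an ether oxygen between C1 and C3, C3 is a methylene carbon on C7, and the cyano group sits on the alkene carbon C5. Geometries from B3LYP-D3(BJ)/def2-SVP; on them electronic energies in the gas phase, barriers from the separated molecules. At B3LYP-D3(BJ)/def2-SVP this step's barrier is 15.0 kcal/mol, at B3LYP-D3(BJ)/def2-TZVP 18.4 kcal/mol: a move by +3.4 kcal/mol. Eight of ten of the 638 steps of its class computed alike show a move between +3.0 kcal/mol and +4.9 kcal/mol, with a median of +3.9 kcal/mol: this step lies inside that span. A next step of this class computed alike: its barrier at B3LYP-D3(BJ)/def2-SVP plus the class's median, give or take 1.0 kcal/mol, is what to expect at B3LYP-D3(BJ)/def2-TZVP: it held in eight of ten or more of these steps. For this step too the sum came within the allowance: 18.9 kcal/mol, 0.5 kcal/mol from its barrier at B3LYP-D3(BJ)/def2-TZVP; taken as it is, the barrier at B3LYP-D3(BJ)/def2-SVP misses that at B3LYP-D3(BJ)/def2-TZVP by 3.4 kcal/mol; this step is one of the 638 steps counted.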